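In the step `C[C:5]#[N+:3][CH-:2]/[C:1](C)=[N:7]/c1cccc(C#N)c1>>C[c:5]1[n:3][cH:2][c:1](C)[n:7]1-c1cccc(C#N)c1`, C5 carries a methyl group and is joined to N3 by a triple bond, with the formal positive charge on N3. Next along the chain, C2 bears one hydrogen and the formal negative charge. C1 carries the second methyl group and is drawn double to N7, and N7 bears an aryl ring with a cyano group in the meta position. As drawn, from left to right, this step is a ring closure of a C-imidoyl nitrile ylide to an imidazole. One bond is drawn as new: C5-N7, which closes the ring between the two ends of the chain. The product as drawn has a five-membered ring holding both nitrogen atoms, and the formal charges of the reactant are gone. The triple bond C5-N3 and the double bond C1-N7 become ring bonds, while C2-C1 gains double-bond character.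

How high is the saddle point on the way from the open chain to this ring? And how much does the answer depend on the kind of energy quoted for one and the same saddle point?

Unless something else is named, an energy here is an electronic energy at ωB97M-V/def2-TZVP on geometries from B3LYP-D3(BJ)/def2-SVP in the gas phase, and a barrier is counted from the reactant at its lowest located minimum. For the bare electronic energy, the calculation finds a barrier in electronic energy above the reactant at its lowest located minimum at ωB97M-V/def2-TZVP//B3LYP-D3(BJ)/def2-SVP in the gas phase that comes to 1.1 kcal/mol. The first correction is vibrational. Zero-point energy is the vibrational energy that a molecule retains even in its lowest vibrational state. With this term, the step has a barrier in electronic energy with zero-point energy above the reactant at its lowest located minimum at ωB97M-V/def2-TZVP//B3LYP-D3(BJ)/def2-SVP in the gas phase that comes to 0.9 kcal/mol. Going from electronic energy to electronic energy with zero-point energy at B3LYP-D3(BJ)/def2-SVP in the gas phase moves the barrier, counted from the reactant at its lowest located minimum, by 0.3 kcal/mol, which counts as about the same.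

Enthalpy comes next, and the same saddle point then stands at a barrier in enthalpy above the reactant at its lowest located minimum at ωB97M-V/def2-TZVP//B3LYP-D3(BJ)/def2-SVP in the gas phase that comes to 0.4 kcal/mol. Going from electronic energy to enthalpy at B3LYP-D3(BJ)/def2-SVP in the gas phase moves the barrier, counted from the reactant at its lowest located minimum, by 0.7 kcal/mol, which counts as about the same. Free energy is the next kind, and the harmonic treatment gives a barrier in free energy (harmonic, 1 atm) above the reactant at its lowest located minimum at ωB97M-V/def2-TZVP//B3LYP-D3(BJ)/def2-SVP in the gas phase that comes to 1.8 kcal/mol. Going from electronic energy to free energy (harmonic, 1 atm) at B3LYP-D3(BJ)/def2-SVP in the gas phase moves the barrier, counted from the reactant at its lowest located minimum, by 0.7 kcal/mol, which counts as about the same.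

The treatment of the low modes is a further choice within free energy. With the low modes after Grimme, the step has a barrier in free energy (low modes after Grimme, 1 atm) above the reactant at its lowest located minimum at ωB97M-V/def2-TZVP//B3LYP-D3(BJ)/def2-SVP in the gas phase that comes to 1.4 kcal/mol. Going from electronic energy to free energy (low modes after Grimme, 1 atm) at B3LYP-D3(BJ)/def2-SVP in the gas phase moves the barrier, counted from the reactant at its lowest located minimum, by 0.3 kcal/mol, which counts as about the same. The standard state is the remaining choice. For the harmonic treatment, the molar standard state brings a barrier in free energy (harmonic, 1 M) above the reactant at its lowest located minimum at ωB97M-V/def2-TZVP//B3LYP-D3(BJ)/def2-SVP in the gas phase that comes to 1.8 kcal/mol. For the low modes after Grimme, it brings a barrier in free energy (low modes after Grimme, 1 M) above the reactant at its lowest located minimum at ωB97M-V/def2-TZVP//B3LYP-D3(BJ)/def2-SVP in the gas phase that comes to 1.4 kcal/mol.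

The step has a reaction energy of -61.6 kcal/mol in electronic energy between the minima at the two ends of the path at ωB97M-V/def2-TZVP//B3LYP-D3(BJ)/def2-SVP in the gas phase. The path also has a reaction energy of -54.4 kcal/mol in electronic energy between the minima at the two ends of the path at B3LYP-D3(BJ)/def2-SVP in the gas phase.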